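Good morning, everyone. Start at the reactant end of the path, with the ring as drawn: `Cl[C:6]1=[CH:1][CH2:5][N:4]=[N:9][C@@H:3]1c1ccccc1`. What do you see? The ring has six members. Go round it by the labels: C6 carries the chlorine and is double-bonded to C1, C1 is joined to the methylene carbon C5, and C5 is joined to N4. N4 is double-bonded to N9, N9 is joined to C3, and C3, which carries the phenyl group and one hydrogen, closes back onto C6.

Now put the two sides of the step next to each other: `Cl[C:6]1=[CH:1][CH2:5][N:4]=[N:9][C@@H:3]1c1ccccc1>>Cl/[C:6]([CH:1]=[CH2:5])=[CH:3]/c1ccccc1.[N:4]#[N:9]`. What must change? You can read it off the drawing. On the right the two nitrogens stand alone, joined to each other by a triple bond, so C5-N4 breaks and C3-N9 breaks. What remains of the ring is an open chain of four carbons, C5, C1, C6 and C3. In that chain C5-C1 rises to a double bond, C6-C3 rises to a double bond, and C1-C6 drops to a single bond. The phenyl group and the chlorine stay where they are, on C3 and C6. Notice that every ring atom is touched by one of these changes. The step drawn here, read from left to right, is a retro-Diels-Alder loss of dinitrogen from a 3,6-dihydropyridazine to a diene.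

Here are three questions to carry along the path. How high is the barrier? Where does the transition state lie? And at what points of the path do C5-N4 and C3-N9 reach the middle of their change?

For the numbers you need two conventions. The level is B3LYP-D3(BJ)/def2-SVP in the gas phase and the energies are given in electronic energy, unless something else is named; a barrier is counted from the minimum at the reactant end of the path. Bond orders are Wiberg bond orders in the IAO basis.

Take the height first. The climb to the transition state comes out as a barrier of 9.4 kcal/mol in electronic energy above the minimum at the reactant end of the path at B3LYP-D3(BJ)/def2-SVP in the gas phase. Beside it stands a barrier of 13.8 kcal/mol in electronic energy above the minimum at the reactant end of the path at ωB97M-V/def2-TZVP//B3LYP-D3(BJ)/def2-SVP in the gas phase.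

Where is that summit on the path? The transition state lies at 32% of the stretch of the path in which the bonds change, and judged by how far the bond changes have come, the transition state is early. And the two breaking bonds? C3-N9 reaches half of its change at 35% of the stretch of the path in which the bonds change, and C5-N4 reaches half of its change at 44% of that stretch. Along the path the bonds change in one stage.

Now walk on past the summit. Look at the two distances between the nitrogens and the carbons, and read the bond order beside each one. At 49% of the stretch of the path in which the bonds change the electronic energy at B3LYP-D3(BJ)/def2-SVP in the gas phase is 5.4 kcal/mol above the minimum at the reactant end of the path, with C5-N4 at 1.91 Å (bond order 0.40), C3-N9 at 2.13 Å (0.29).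

Next, go to the outer edge of the stretch in which the bonds change. What is left of the contact between N4 and C5, and between N9 and C3? At 99% of that stretch the energy is -19.7 kcal/mol, with C5-N4 at 2.49 Å (bond order 0.05), C3-N9 at 2.55 Å (0.05).

At 99% of that stretch the path is not yet at its end: the energy there lies 13.2 kcal/mol above the minimum at the product end of the path. The step as a whole has a reaction energy in electronic energy between the minima at the two ends of the path at B3LYP-D3(BJ)/def2-SVP in the gas phase that comes to -32.9 kcal/mol.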